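The forecaster had the drawing and what was asked, and nothing from the calculation. It could see two structures, the bonds marked to change, the level and the medium. It could see no energy, no length and no bond order. The drawing is this: `FC(F)(F)/[CH:2]=[CH:5]/[CH:3]=[O:1].C1C[CH:7]=[CH:6]1>>FC(F)(F)[C@H:2]1[CH:5]=[CH:3][O:1][C@H:7]2CC[C@@H:6]12`.

The step drawn here, read from left to right, is a hetero-Diels-Alder reaction of a heterodiene with an alkene. Partner A is `[O:1]=[CH:3]/[CH:5]=[CH:2]/C(F)(F)F`, which bears O1, C2, C3 and C5, and partner B is `[CH:7]1=[CH:6]CC1`, which bears C6 and C7.

Partner A is a chain of four heavy atoms, O1, C3, C5 and C2, with two double bonds, C3-O1 and C2-C5, joined through C5-C3. C3 is the aldehyde carbon and C2 carries the trifluoromethyl group. In partner B the double bond C6-C7 lies in a four-membered ring. Reading across the arrow, C2-C6 forms and O1-C7 forms. C2-C5, C3-O1 and C6-C7 each drop to a single bond, and C5-C3 rises to a double bond. The product has a six-membered ring holding O1, fused to the four-membered ring, with the trifluoromethyl group still on C2.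

The forecaster reasoned that the trifluoromethyl group on C2 would pull electron density out of partner A. It reasoned that this would lower the accepting orbital of partner A, and that partner B would donate into it. The forecaster judged C2 to be the most electrophilic end of partner A, so it expected C2-C6 to be much shorter than O1-C7 at the transition state. The forecaster thought the four-membered ring would relax as C6 and C7 turned tetrahedral. It argued that this relief should lower the barrier and make the step strongly downhill. The forecaster concluded that a strongly downhill step with long forming bonds should have an early transition state.

The saddle point that the calculation locates has a single imaginary frequency of 478i cm-1. Along the path the bonds change in one stage.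

At the new carbon-carbon bond the optimised structure has C2-C6 measuring 2.07 Å at the transition state; the forecast of 2.15 Å for C2-C6 proved 0.08 Å too long, which counts as a hit. The carbon-oxygen side comes next, with O1-C7 measuring 2.23 Å. The forecast of 2.60 Å for O1-C7 proved 0.37 Å too long. The two new bonds finish with C2-C6 measuring 1.53 Å at the product end of the path and O1-C7 measuring 1.43 Å.

Bond orders are Wiberg bond orders in the IAO basis and charges are IAO charges, at B3LYP-D3(BJ)/def2-SVP. The two forming bonds show C2-C6 with a bond order of 0.44 at the transition state and O1-C7 with a bond order of 0.26. Along the chain of partner A the same structure has C5-C3 with a bond order of 1.32, C2-C5 with a bond order of 1.41 and C3-O1 with a bond order of 1.57. In the ring of partner B it has C6-C7 with a bond order of 1.44. C2-C6 stands at 44% of its change in bond order, and O1-C7 stands at 27% of its change in bond order. The two forming bonds have made 35% of their change in bond order on average. On the position of the transition state along the path, the blind forecast that the transition state would be early holds: this is an early transition state. The motion across the saddle point divides as well: of the stretching of the two forming bonds in the imaginary mode, C2-C6 makes up 72%.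

Turning to the orbitals, the gap from the HOMO of partner A to the LUMO of partner B at B3LYP-D3(BJ)/def2-SVP, 8.1 eV, is larger than the gap from the HOMO of partner B to the LUMO of partner A at B3LYP-D3(BJ)/def2-SVP, 4.1 eV. Charge crosses between the two: partner B has given up 0.22 e of charge at the transition state, and partner A has taken up 0.22 e of charge at the transition state.

What remains is the cost of the step. Unless something else is named, an energy here is an enthalpy at ωB97M-V/def2-TZVP on geometries from B3LYP-D3(BJ)/def2-SVP in the gas phase and a barrier is counted from the separated molecules. The climb can be split into the work of bending each partner and what the two get back from each other: the 17.1 kcal/mol of electronic energy to distort partner A, the 9.7 kcal/mol of electronic energy to distort partner B and the electronic interaction energy of -15.9 kcal/mol between them add up to the barrier of 10.9 kcal/mol in electronic energy above the separated molecules at B3LYP-D3(BJ)/def2-SVP in the gas phase. For the step from end to end, the calculation has a reaction energy of -36.5 kcal/mol in enthalpy between the separate, relaxed molecules of the two sides at ωB97M-V/def2-TZVP//B3LYP-D3(BJ)/def2-SVP in the gas phase.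

As for the height of the barrier, keeping the structures of the saddle point and of the minima on both sides as B3LYP-D3(BJ)/def2-SVP gave them, the barrier in enthalpy above the separated molecules in the gas phase is 11.6 kcal/mol at B3LYP-D3(BJ)/def2-SVP, 20.1 kcal/mol at B3LYP/6-31G(d), 16.8 kcal/mol at B3LYP-D3(BJ)/def2-TZVP, 16.3 kcal/mol at M06-2X/6-311+G(d,p) and 18.8 kcal/mol at ωB97M-V/def2-TZVP. The blind forecast of 22.0 kcal/mol for the barrier in enthalpy above the separated molecules at ωB97M-V/def2-TZVP//B3LYP-D3(BJ)/def2-SVP in the gas phase proved 3.2 kcal/mol too high.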